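`O=c1o[cH:1][cH:7][cH:2][c:6]1F.COB(OC)[C:3]#[CH:8]`

Fluorine sits on C6 and a boron atom on C3 in the step as drawn: `O=c1o[cH:1][cH:7][cH:2][c:6]1F.COB(OC)[C:3]#[CH:8]>>COB(OC)[C:3]1=[CH:8][C@@H:1]2OC(=O)[C@@:6]1(F)[CH:2]=[CH:7]2`. As drawn, from left to right, this step is a Diels-Alder reaction of a 2-pyrone with an alkyne.

What does each molecule bring? The pyrone `O=c1o[cH:1][cH:7][cH:2][c:6]1F` is a six-membered ring of five carbons and one oxygen. C6 carries the fluorine and is bonded to the carbonyl carbon of the ring ester. C1 carries a hydrogen and is bonded to the ring oxygen. Between them runs the chain C6, C2, C7, C1, in which C2 and C7 each carry a hydrogen. The alkyne `[CH:8]#[C:3]B(OC)OC` has two carbons: C8 is its terminal carbon and carries a hydrogen, and C3 carries the boron, which in turn carries two methoxy groups.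

Which bonds change? Two bonds form, C6-C3 and C1-C8, and each joins an end of the pyrone's four-carbon chain to an alkyne carbon. Fluorine-bearing C6 meets boron-bearing C3, and oxygen-bearing C1 meets C8. Within the chain, C6-C2 and C7-C1 each drop to a single bond, and C2-C7 rises to a double bond. C3-C8 drops from a triple bond to a double bond. No bond to the ring oxygen or to the carbonyl carbon breaks in this step.

What is new in the product? The product `COB(OC)[C:3]1=[CH:8][C@H:1]2[CH:7]=[CH:2][C@:6]1(F)C(=O)O2` holds a new six-membered carbocycle, bridged by the ester link. C6 now bears fluorine, the carbonyl carbon, C2 and C3. C1 bears its hydrogen, the ring oxygen, C7 and C8. The boron stays on C3, now a carbon of a ring double bond.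

Counted from the separated molecules: electronic energies, gas phase, geometries from B3LYP-D3(BJ)/def2-SVP throughout.

+5.4 kcal/mol: by so much this step's barrier moves from B3LYP-D3(BJ)/def2-SVP, 11.7 kcal/mol, to B3LYP-D3(BJ)/def2-TZVP, 17.1 kcal/mol. Eight of ten of the 163 steps of its class computed alike show a move between +2.9 kcal/mol and +4.6 kcal/mol, with a median of +3.7 kcal/mol: this step lies over the upper end of that span. The barrier at B3LYP-D3(BJ)/def2-SVP with the class's median added came within 0.9 kcal/mol of the barrier at B3LYP-D3(BJ)/def2-TZVP in eight of ten or more of these steps: allow for as much on a next step of the class. For this step the sum did not come within the allowance: 15.4 kcal/mol, 1.7 kcal/mol from its barrier at B3LYP-D3(BJ)/def2-TZVP; taken as it is, the barrier at B3LYP-D3(BJ)/def2-SVP misses that at B3LYP-D3(BJ)/def2-TZVP by 5.4 kcal/mol; this step is one of the 163 steps counted.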